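`C/C(N)=[C:7](C)\[C:3](=[C:8](/C)O)[NH2:6]`

Which bond has to be made and which has to be broken, C8-C7 or C3-C7? You read that off the reaction as drawn: `C/C(N)=[C:7](C)\[C:3](=[C:8](/C)O)[NH2:6]>>C/C(N)=[C:7](/C)[C:8](C)(O)[C-:3]=[NH2+:6]`. A carbon-carbon bond forms, a carbon-carbon bond breaks, a carbon-nitrogen single bond becomes a double bond and a carbon-carbon double bond becomes a single bond: this pattern the step shares with the other members of its class, steps that start from one molecule, all from a public data set, all recomputed at one level. The sorting looks at the changing bonds and at which of them share an atom, at nothing beyond in the molecule; the members hold up to 10 non-hydrogen atoms.

Take the reactant, then, piece by piece. What are you looking at? A neutral open-chain diene of four carbons, with C3 and C7 joined by the single bond in the middle of the chain. Count the neighbours of C3: C7, C8 and N6. C3 carries the amino group on N6 and a double bond to C8. What sits on C8? A methyl group and a hydroxyl group. C7 carries a methyl group and a double bond to the unlabelled end carbon of the chain, and that end carbon has a methyl group and a second amino group of its own.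

Now to the changes. C3-C7 breaks and C8-C7 forms. C3-C8 drops to a single bond, and C3-N6 rises to a double bond. What is new in the product? C8 has four single bonds, to C3, C7, its methyl group and its hydroxyl group. C3 has two neighbours, C8 and N6, and bears a formal negative charge. N6 bears a formal positive charge and two hydrogens. And where do the reacting atoms stand at the saddle point? C3, C7 and C8 form a three-membered ring there, and N6 lies outside it.

B3LYP-D3(BJ)/def2-SVP, gas phase, for energies, geometries and harmonic frequencies alike; in this class one molecule passes through the saddle point, and both barriers count from the minimum at the reactant end of the path. To the electronic barrier is added the change in zero-point energy, the energy that a molecule's vibrations keep even at absolute zero. This step's barrier is 66.8 kcal/mol in electronic energy and 64.3 kcal/mol with zero-point energy: a correction of -2.5 kcal/mol. The class is counted over 110 steps: their median correction is -2.0 kcal/mol, and four in five of them fall between -2.6 kcal/mol and -1.6 kcal/mol; the step told here lies inside that range. For a further step of the class: its electronic barrier less 2.0 kcal/mol, margin 0.6 kcal/mol: enough in at least four of five counted steps. Applied here the rule yields 64.8 kcal/mol, the calculation 64.3 kcal/mol; that leaves 0.5 kcal/mol, which is inside the margin.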